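Two bonds change outright in `CC(C)C/[CH:6]=[CH:7]\[O:1][CH2:5][CH:2]=[CH2:9]>>CC(C)C[C@@H:6]([CH2:9][CH:2]=[CH2:5])[CH:7]=[O:1]`: C6-C9 forms and O1-C5 breaks. The reactant is an allyl vinyl ether, and the step is a Claisen rearrangement. O1 carries the vinyl unit through C7 and the allyl unit through C5. The vinyl unit consists of C7 and C6, joined by a double bond, and C6 bears the isobutyl group; as drawn, that group and O1 stand cis across C6-C7. The allyl unit runs from the methylene carbon C5 through C2 to the terminal methylene carbon C9, with its double bond between C2 and C9. Read along the chain, the atoms run C6, C7, O1, C5, C2, C9, so the two carbons that have to meet are the two ends of one six-atom stretch. At the saddle point the reacting atoms form a ring of six atoms, in a chair shape.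

The two double bonds of the reactant are both spent: C6-C7 drops to a single bond and C2-C9 drops to a single bond. Two new double bonds take their place: C7-O1 rises to a double bond and C5-C2 rises to a double bond. The product is an aldehyde, with O1 as the carbonyl oxygen on C7. The allyl unit comes out reversed: C9, once its terminal carbon, is now the point of attachment, and C5, once bound to oxygen, is now the terminal methylene carbon of the alkene. C6 carries hydrogen, the isobutyl group, the aldehyde carbon C7 and the allyl chain, four different groups, and it is drawn as a stereocentre with one configuration. No atom enters or leaves, and reactant and product are isomers.

Each number in a solvent rests on single points at the gas-phase geometries, in electronic energy at B3LYP-D3(BJ)/def2-SVP, and is set against the gas phase; the barrier is counted from the minimum at the reactant end of the path; up to 0.5 kcal/mol counts as about the same. The calculation gives the rearrangement a barrier of 26.2 kcal/mol in the gas phase. The conductor-like model lowers the barrier by 1.0 kcal/mol in acetonitrile and lowers it by 0.6 kcal/mol in toluene. SMD lowers the barrier by 0.7 kcal/mol in acetonitrile and lowers it by 0.4 kcal/mol in toluene: the second counts as about the same as in the gas phase. For each solvent the two continuum models, the conductor-like one and SMD, give barriers within 0.5 kcal/mol of each other. By charge is meant the IAO charge. The labelled atoms as drawn are the ether oxygen O1, the allyl carbons C5, C2 and C9, and the vinyl carbons C6 and C7; at them C6-C9 forms, O1-C5 breaks, C7-O1 rises to a double bond, C5-C2 rises to a double bond, C6-C7 drops to a single bond and C2-C9 drops to a single bond. The labelled atoms bear 0.18 e more charge, whatever its sign, at the transition state than at the reactant end of the path. Of every 100 steps computed alike whose labelled atoms bear over 0.10 e more charge, signs aside, at the transition state, acetonitrile in the conductor-like model lowers the barrier in 64, leaves it about the same in 20 and raises it in 16: this step is one of the 64 with the lower barrier; in SMD acetonitrile lowers this step's barrier.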